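The reactant `N#C[C@@H]1[CH2:8][C@@H:6]1[CH:2]=O` is a three-membered carbon ring with two substituents. Ring carbon C6 carries the formyl group, whose carbon is C2. The neighbouring ring carbon C8 is a methylene position, and H8 is one of its hydrogens. The third ring carbon bears the cyano group and takes no part in the bond changes. The products are `N#CC1[CH:8]=[CH:6]1` and `[CH2:2]=O`. To reach them, C2-C6 breaks and C8-H8 breaks, while C2-H8 forms. In the drawn structures C6-C8 rises to a double bond. The reacting atoms C2, C6, C8 and H8 form a ring of four atoms in the transition state.

From the structures one would expect a difficult step. The forecaster reasoned that a hydrogen passing between two carbons across a breaking carbon-carbon bond would be geometrically awkward and orbitally unfavourable, so that the barrier should be very high. The forecaster argued that the unsaturated product ring would cost much energy to make, and it reasoned that the transition state should therefore be late. The forecaster thought that the carbon-carbon bond would be the weaker one and the carbon-hydrogen bond the stronger one. It reasoned that C2 would pull away from C6 before H8 slid across. To the forecaster this sequence should give the path a character of two stages.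

Two conventions come ahead of the numbers. For the energies, what follows is electronic energy at B3LYP-D3(BJ)/def2-SVP in the gas phase wherever nothing else is named, with each barrier counted from the minimum at the reactant end of the path. For the bonds, by bond order is meant the Wiberg bond order in the IAO basis, by charge the IAO charge.

The path is followed from the reactant end, with attention to where H8 stands between C8 and C2 and to the distance of the formyl carbon from the ring. The calculation gives a starting picture in which at 2% of the stretch of the path in which the bonds change the electronic energy at B3LYP-D3(BJ)/def2-SVP in the gas phase is 26.1 kcal/mol above the minimum at the reactant end of the path, with C2-H8 at 2.06 Å (bond order 0.02), C8-H8 at 1.09 Å (0.92), C2-C6 at 1.66 Å (0.90).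

What matters next is where the top of the path lies. According to the calculation, the transition state comes at 60% of the stretch of the path in which the bonds change. The atoms there can be inspected directly: at 60% of the stretch of the path in which the bonds change the electronic energy at B3LYP-D3(BJ)/def2-SVP in the gas phase is 96.8 kcal/mol above the minimum at the reactant end of the path, with C2-H8 at 1.33 Å (bond order 0.47), C8-H8 at 1.40 Å (0.38), C2-C6 at 2.10 Å (0.40). On the position of the saddle point, the blind forecast that the transition state would be late does not hold: judged by how far the bond changes have come, the transition state is central.

The height of this point is the next question. The calculation gives a 96.8 kcal/mol barrier in electronic energy above the minimum at the reactant end of the path at B3LYP-D3(BJ)/def2-SVP in the gas phase. A single-point energy on the same geometry gives a 99.7 kcal/mol barrier in electronic energy above the minimum at the reactant end of the path at ωB97M-V/def2-TZVP//B3LYP-D3(BJ)/def2-SVP in the gas phase. On the height, the blind forecast of 80.0 kcal/mol for the barrier in electronic energy above the minimum at the reactant end of the path at B3LYP-D3(BJ)/def2-SVP in the gas phase came out 16.8 kcal/mol too low.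

How do the three bonds stand relative to one another along the way? The calculation finds that C2-C6 reaches half of its change at 54% of the stretch of the path in which the bonds change, and that C8-H8 reaches half of its change at 57% of that stretch. For the new bond, C2-H8 reaches half of its change at 60% of that stretch. On the sequence, the blind forecast that C2-C6 would change before C8-H8 along the path stays open: the calculation does not settle it. On the shape of the path, the forecast that the path would run in two stages does not hold: along the path the bonds change in one stage.

Beyond the saddle point the thing to look at is whether H8 has settled on C2 and how the two fragments stand apart. The calculation closes the stretch with a picture in which at 100% of the stretch of the path in which the bonds change the electronic energy at B3LYP-D3(BJ)/def2-SVP in the gas phase is 70.1 kcal/mol above the minimum at the reactant end of the path, with C2-H8 at 1.13 Å (bond order 0.87), C8-H8 at 2.13 Å (0.02), C2-C6 at 2.37 Å (0.09).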